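Notes to self, on this step: `c12n(c(=S)n(C[CH:9]=[CH2:7])nc2)c(nc1)C.C1CCCC(C1)[C:5]#[N+:4][O-:1]>>n1cc2n(c(n1C[C@@H:9]1[CH2:7][C:5](C3CCCCC3)=[N:4][O:1]1)=S)c(nc2)C`.

The forecaster thought of one concerted closure to a five-membered ring. The forecaster had the structures, the bonds that change, the method and the questions, but no number.

The reaction is a cycloaddition of a nitrile oxide to a terminal alkene.

Reading the drawing: C9 and C7 are the two alkene carbons of the allyl arm on the ring nitrogen, and C7 is the terminal one. C5, N4 and O1 make up the nitrile oxide unit, and C5 carries the cyclohexyl ring. In the product C7-C5 and C9-O1 are new bonds, C7-C9 turns into a single bond, and C5-N4 goes from a triple to a double bond.

The forecaster reasoned that a methylene group separates the alkene from the heterocycle, and that the alkene should act almost like a simple terminal one. The forecaster argued that the nitrile oxide must bend and the alkene must begin to pyramidalize, which should cost energy. The forecaster reasoned that the large exothermicity should make the transition state fairly early. The forecaster expected dispersion contact between the thione-bearing bicycle and the cyclohexyl group to bring the value down somewhat.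

The forecaster pictured an asynchronous transition state. The forecaster expected the C7-C5 contact at the open terminal carbon to be the shorter one. The forecaster reasoned that C9-O1 should be the longer contact because C9 is substituted and the oxygen end has a longer reach in an early geometry.

Now the calculation.

The energies and structures were taken from OrbMol v2 (a neural network potential). The potential mimics ωB97M-V/def2-TZVPD. A small network taught on like steps at the potential's target DFT level corrected both geometries and energies.

Barriers are counted from the isolated molecules, as gas-phase electronic energy.

For the whole step the calculation shows a reaction energy of -52.3 kcal/mol between the separated, relaxed molecules of the two sides. How high is the climb? The computed answer is a 10.0 kcal/mol barrier. The blind forecast of 11.0 kcal/mol for the barrier lies 1.0 kcal/mol over the calculated value. A single starting conformer stands behind the barrier.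

On to the bonds at the saddle point. GFN2-xTB supplied both the charges and the Wiberg bond orders. For the two bonds that form, this structure carries a C7-C5 bond order of 0.28 in the transition state and a C9-O1 bond order of 0.19. Among the bonds present in the reactants, the same picture has a C7-C9 bond order of 1.68, a C5-N4 bond order of 2.11 and an N4-O1 bond order of 1.35.

Then the distances. The optimised product has C7-C5 of length 1.51 Å at the product end of the path and a C9-O1 distance of 1.44 Å in the path's last minimum. Back at the transition state, the carbon-carbon contact comes out as a C7-C5 distance of 2.13 Å in the transition structure. The guess of 2.24 Å for C7-C5 is 0.11 Å longer than the calculated value. The carbon-oxygen contact in that structure is a C9-O1 distance of 2.31 Å at the transition state. The guess of 2.42 Å for C9-O1 is 0.11 Å longer than the calculated value.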